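What stands on the reacting atoms before any energy is asked for? The reaction as drawn is `C[C:8]#[N+:1][CH2-:2].CCO[C:9]#[CH:7]>>CCO[C:9]1=[CH:7][C:8](C)=[N:1][CH2:2]1`. A methyl group sits on C8, which is triply bonded to N1. C2 is a methylene end next to N1, and the drawing gives it a formal negative charge and N1 a formal positive one. On the other partner an ethoxy group sits on C9, and C7 carries one hydrogen.

As drawn, from left to right, this step is a 1,3-dipolar cycloaddition of a nitrile ylide to an alkyne.

What must change? Two bonds form, C8-C7 and C2-C9, and the product as drawn holds a five-membered ring.

The forecaster reasoned, probably mistakenly, that C2 would be the nucleophilic end of the dipole and C8 its electrophilic end; in a simple nitrile ylide the nucleophilic end is usually the nitrile carbon, here C8. It reasoned that the ethoxy oxygen would make C7 the nucleophilic alkyne carbon and leave C9 relatively electron-poor. The forecaster expected C2 to attack C9 and C7 to attack C8. On those premises it judged both new bonds polarity-matched and expected a low barrier. The forecaster reasoned that two pi bonds would be traded for two new sigma bonds and that the charged ylide would be neutralised. It concluded that the step should run strongly downhill.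

What has to be known now is how high the saddle point stands, and above what. Unless the sentence names something else, read every energy as electronic energy at ωB97M-V/def2-TZVP on geometries from B3LYP-D3(BJ)/def2-SVP in the gas phase and every barrier as measured from the separated molecules. For the climb itself, the calculation finds a barrier that comes to 8.2 kcal/mol in electronic energy above the separated molecules at ωB97M-V/def2-TZVP//B3LYP-D3(BJ)/def2-SVP in the gas phase. The blind forecast of 8.0 kcal/mol for the barrier in electronic energy above the separated molecules at ωB97M-V/def2-TZVP//B3LYP-D3(BJ)/def2-SVP in the gas phase came out 0.2 kcal/mol too low, which counts as a hit.

Is that starting point beyond question? The complex of the two partners offers a second zero. Above that minimum the calculation places a barrier that comes to 11.4 kcal/mol in electronic energy above the complex of the two partners at ωB97M-V/def2-TZVP//B3LYP-D3(BJ)/def2-SVP in the gas phase. How far apart do the two zeros lie at the level of the geometries? Counted from the complex of the two partners the barrier in electronic energy at B3LYP-D3(BJ)/def2-SVP in the gas phase is 3.8 kcal/mol higher than counted from the separated molecules. Keep basis-set superposition in mind: with a double-zeta basis, partners that sit close use each other's basis functions, so the complex and the saddle point both come out a few kcal/mol too low relative to the separated molecules.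

The next thing to test is the method, with the geometries held fixed. What does each functional return? The barrier in electronic energy above the separated molecules in the gas phase, always with the saddle point and the minima on both sides as optimised at B3LYP-D3(BJ)/def2-SVP, comes to 6.2 kcal/mol at B3LYP-D3(BJ)/def2-SVP, 8.7 kcal/mol at M06-2X/def2-TZVP, 9.9 kcal/mol at ωB97X-D/def2-TZVP and 8.2 kcal/mol at ωB97M-V/def2-TZVP. Taken one at a time, the differences need stating as well. Set against B3LYP-D3(BJ)/def2-SVP, M06-2X/def2-TZVP//B3LYP-D3(BJ)/def2-SVP raises the barrier, counted from the separated molecules, by 2.5 kcal/mol; both barriers are in electronic energy in the gas phase. In the second case, set against B3LYP-D3(BJ)/def2-SVP, ωB97X-D/def2-TZVP//B3LYP-D3(BJ)/def2-SVP raises the barrier, counted from the separated molecules, by 3.7 kcal/mol; both barriers are in electronic energy in the gas phase.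

Does a surrounding continuum move the number? In the first medium, the barrier, counted from the separated molecules, rises by 1.7 kcal/mol on the way from the gas phase into a conductor-like polarizable continuum model of acetonitrile, at B3LYP-D3(BJ)/def2-SVP, in electronic energy. With the second model of that medium, the barrier, counted from the separated molecules, rises by 1.3 kcal/mol on the way from the gas phase into the SMD (solvation model based on density) continuum model of acetonitrile, at B3LYP-D3(BJ)/def2-SVP, in electronic energy. The other medium comes next: the barrier, counted from the separated molecules, moves by 1.0 kcal/mol on the way from the gas phase into a conductor-like polarizable continuum model of toluene, at B3LYP-D3(BJ)/def2-SVP, in electronic energy: the two values count as about the same. Under its second model, the barrier, counted from the separated molecules, moves by 0.8 kcal/mol on the way from the gas phase into the SMD (solvation model based on density) continuum model of toluene, at B3LYP-D3(BJ)/def2-SVP, in electronic energy: the two values count as about the same.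

Where does the step lead? The path ends on a reaction energy of -104.3 kcal/mol in electronic energy between the minima at the two ends of the path at ωB97M-V/def2-TZVP//B3LYP-D3(BJ)/def2-SVP in the gas phase. The geometry level reports a reaction energy of -99.5 kcal/mol in electronic energy between the minima at the two ends of the path at B3LYP-D3(BJ)/def2-SVP in the gas phase. The calculation also has a reaction energy of -108.5 kcal/mol in electronic energy between the separate, relaxed molecules of the two sides at ωB97M-V/def2-TZVP//B3LYP-D3(BJ)/def2-SVP in the gas phase. The blind forecast of -68.0 kcal/mol for the reaction energy in electronic energy between the separate, relaxed molecules of the two sides at ωB97M-V/def2-TZVP//B3LYP-D3(BJ)/def2-SVP in the gas phase came out 40.5 kcal/mol too high.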